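Same in both reactions: the diene `C=CC=C` meets the carbon-oxygen double bond of an aldehyde, and the reacting atoms carry identical labels. The fluoro case as drawn is `[CH2:7]=[CH:6][CH:5]=[CH2:2].FC[CH:3]=[O:8]>>FC[C@@H:3]1[CH2:7][CH:6]=[CH:5][CH2:2][O:8]1`, and the dimethylcarbamoyl case is `[CH2:7]=[CH:6][CH:5]=[CH2:2].CN(C)C(=O)C[CH:3]=[O:8]>>CN(C)C(=O)C[C@@H:3]1[CH2:7][CH:6]=[CH:5][CH2:2][O:8]1`. C7 bonds to the aldehyde carbon C3, and C2 bonds to the aldehyde oxygen O8. Two bonds form, and a six-membered ring closes. C3-O8 drops to a single bond, C7-C6 and C5-C2 each drop to a single bond, and C6-C5 rises to a double bond.

What changes is one group. It stands on the methylene carbon attached to C3: fluorine in one member, the dimethylcarbamoyl group in the other. That methylene carbon neither makes nor breaks a bond in this reaction, and the varied group does neither. The group is therefore not on a reacting atom, but its carbon is the direct neighbour of C3, one of the atoms that gains a bond.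

Open questions for later me: what does swapping the group do to the barrier, and what, if anything, looks different at the transition state?

For the energies, the level is ωB97M-V/def2-TZVP//B3LYP-D3(BJ)/def2-SVP in the gas phase, the energies are given in electronic energy and a barrier is counted from the separated molecules, unless something else is named. On the barrier itself, the calculation has this: from the dimethylcarbamoyl member to the fluoro member the barrier in electronic energy above the separated molecules at ωB97M-V/def2-TZVP//B3LYP-D3(BJ)/def2-SVP in the gas phase goes down by 2.7 kcal/mol, from 25.0 kcal/mol to 22.3 kcal/mol.

Now the two transition states. In the fluoro member, the reacting atoms form a ring of six atoms and the shape is endo. In the dimethylcarbamoyl member, the reacting atoms also form a ring of six atoms and the shape is endo. Where on the path does each one stand? Computed, the transition state is central in both members.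

For the bonds, a note on the yardstick: by bond order is meant the Wiberg bond order in the IAO basis, at B3LYP-D3(BJ)/def2-SVP. The group sits one carbon away from C3, and the bond to ask about is C7-C3. How far has it come in each member? Then C2-O8, at the oxygen end of the aldehyde: how far has that one come? And how evenly do the two new bonds share the change? Comparing the optimised structures, the two members are about the same in the mean share of their change in bond order that the two forming bonds have made, the share of its change in bond order that C7-C3 has made, the share of its change in bond order that C2-O8 has made and the synchronicity, all at the transition state.

Where does the step end? Each member arrives at the six-membered ring, with C6-C5 as its double bond and the group's methylene carbon still on C3. For these end points, the reaction energy in electronic energy between the separate, relaxed molecules of the two sides at ωB97M-V/def2-TZVP//B3LYP-D3(BJ)/def2-SVP in the gas phase for the dimethylcarbamoyl member, -28.2 kcal/mol, is higher than that for the fluoro member, -29.8 kcal/mol.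

Last, the two barriers once more, as the geometry calculation has them: the barrier in electronic energy above the separated molecules at B3LYP-D3(BJ)/def2-SVP in the gas phase for the dimethylcarbamoyl member, 19.7 kcal/mol, is higher than that for the fluoro member, 16.4 kcal/mol.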